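Look at what sits around the reacting atoms in this reaction: `C[C:3](C)(/[CH:7]=[CH:4]/c1ccccc1Cl)[S:1][C:6]#[N:8]>>C[C:3](C)=[CH:7][C@@H:4](c1ccccc1Cl)[N:8]=[C:6]=[S:1]`. C3 carries two methyl groups and is bonded to S1 and to C7. C7 is double-bonded to C4, and C4 carries a phenyl ring with a chlorine on the ring carbon next to the point of attachment. S1 carries C6, and C6 is triple-bonded to N8, which makes up the thiocyanate group.

Which bonds have to change? On the right-hand side N8 sits on C4, so N8-C4 forms, and S1-C3 breaks. C7-C4 drops to a single bond, while C3-C7 rises to a double bond. At the other end of the chain, C6-S1 rises to a double bond and N8-C6 drops to a double bond.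

As drawn, from left to right, this step is a [3,3]-sigmatropic rearrangement of an allylic cyanate or thiocyanate to an isocyanate or isothiocyanate. At the saddle point the reacting atoms form a ring of six atoms: S1, C3, C7, C4, N8 and C6.

Where does the geometry come from? The saddle point and the minima on both sides were optimised at B3LYP-D3(BJ)/def2-SVP, and every other level here is a single point on those geometries. That leaves you two questions: how high is the barrier at each level, and how far does it shift from one level to the next? You need one convention before the numbers. Unless something else is named, barriers are counted from the reactant at its lowest located minimum and given in electronic energy, in the gas phase, at B3LYP-D3(BJ)/def2-SVP.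

What happens when only the basis set changes? From B3LYP-D3(BJ)/def2-SVP to B3LYP-D3(BJ)/def2-TZVP//B3LYP-D3(BJ)/def2-SVP the barrier, counted from the reactant at its lowest located minimum, moves by 0.4 kcal/mol: the two values count as about the same; both barriers are in electronic energy in the gas phase.

And when only the functional changes? From B3LYP-D3(BJ)/def2-SVP to ωB97X-D/def2-SVP//B3LYP-D3(BJ)/def2-SVP the barrier, counted from the reactant at its lowest located minimum, rises by 7.8 kcal/mol; both barriers are in electronic energy in the gas phase.

And when both change? From B3LYP-D3(BJ)/def2-SVP to ωB97X-D/def2-TZVP//B3LYP-D3(BJ)/def2-SVP the barrier, counted from the reactant at its lowest located minimum, rises by 8.3 kcal/mol; both barriers are in electronic energy in the gas phase.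

Now for the barriers themselves, level by level. In the calculation, the barrier in electronic energy above the reactant at its lowest located minimum in the gas phase, always with the saddle point and the minima on both sides as optimised at B3LYP-D3(BJ)/def2-SVP, comes to 13.9 kcal/mol at B3LYP-D3(BJ)/def2-SVP, 14.3 kcal/mol at B3LYP-D3(BJ)/def2-TZVP, 21.7 kcal/mol at ωB97X-D/def2-SVP and 22.2 kcal/mol at ωB97X-D/def2-TZVP.

What about the whole step, from reactant to product? For the opening two levels the calculation has a -9.2 kcal/mol reaction energy at B3LYP-D3(BJ)/def2-SVP in the gas phase, in electronic energy, between the reactant and the product, each at its lowest located minimum, and next to it a -4.9 kcal/mol reaction energy at B3LYP-D3(BJ)/def2-TZVP//B3LYP-D3(BJ)/def2-SVP in the gas phase, in electronic energy, between the reactant and the product, each at its lowest located minimum. The remaining two levels bring a -10.3 kcal/mol reaction energy at ωB97X-D/def2-SVP//B3LYP-D3(BJ)/def2-SVP in the gas phase, in electronic energy, between the reactant and the product, each at its lowest located minimum, and then a -5.8 kcal/mol reaction energy at ωB97X-D/def2-TZVP//B3LYP-D3(BJ)/def2-SVP in the gas phase, in electronic energy, between the reactant and the product, each at its lowest located minimum.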